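Bonds to track in `CC[C:4]1=[CH:6][C@@H:1](C)[C:8](=[O:5])[CH2:7]1>>CC[C:4](/[CH:6]=[CH:1]/C)=[CH2:7].[C-:8]#[O+:5]`: C1-C8 and C7-C8 break, and no bond forms between atoms that were apart.

The step drawn here, read from left to right, is a cheletropic loss of carbon monoxide from a cyclic ketone to a diene.

The left side is `CC[C:4]1=[CH:6][C@@H:1](C)[C:8](=[O:5])[CH2:7]1`, a five-membered ring ketone: C8 is the carbonyl carbon, bonded to C1 and C7, and C6-C4 is the ring double bond. The right side holds two molecules, the open-chain diene `[CH2:7]=[C:4](/[CH:6]=[CH:1]/C)CC` and carbon monoxide `[C-:8]#[O+:5]`. C8 leaves with O5; C8-O5 is double in the ketone and drawn triple in carbon monoxide, with a formal minus charge on C8 and a formal plus charge on O5. C1 bears a methyl group and one hydrogen, and it is a stereocentre in the ketone. C1-C6 rises to a double bond, drawn with the methyl group trans to C4. C4-C7 rises to a double bond, and C6-C4 drops to a single bond. C4 carries the ethyl group, C6 one hydrogen and C7 two hydrogens.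

Each reaction energy is taken between the separate, relaxed molecules of the two sides; the energies are electronic, in the gas phase; the two levels differ in how the energy is computed, not in the structures: the geometries are those of B3LYP-D3(BJ)/def2-SVP. The reaction energy of this step is 28.7 kcal/mol at B3LYP-D3(BJ)/def2-SVP, 24.3 kcal/mol at ωB97M-V/def2-TZVP: the reaction energy shifts by -4.4 kcal/mol. Among the 454 steps counted for this class, the median shift is -4.6 kcal/mol and eight of ten fall between -6.5 kcal/mol and -3.4 kcal/mol; among those counted, this step lies inside that span. For a further step of this class, take 4.6 kcal/mol off the value at B3LYP-D3(BJ)/def2-SVP, and the result estimates that step's reaction energy at ωB97M-V/def2-TZVP; 1.9 kcal/mol is the margin, as far as that span reaches from the median; the margin tells how well the one level can stand in for the other in this class, not how accurate either is. This step by the rule: 28.7 kcal/mol less 4.6 kcal/mol comes to 24.1 kcal/mol, against 24.3 kcal/mol at ωB97M-V/def2-TZVP, a gap of 0.2 kcal/mol, inside the margin.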